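`O=[S@@:1]1[CH2:2][C:8](c2ccccc2Cl)=[CH:5][CH2:7][O:9]1>>O=[S:1]=[O:9].Clc1ccccc1[C:8](=[CH2:2])[CH:5]=[CH2:7]`

`O=[S@@:1]1[CH2:2][CH:8]=[CH:5][CH2:7][O:9]1>>O=[S:1]=[O:9].[CH2:2]=[CH:8][CH:5]=[CH2:7]`

Each of the two reactions drawn here, read from left to right, is a retro-hetero-Diels-Alder loss of sulfur dioxide from a sultine to a diene.

Both reactions share one ring and one set of bond changes. Each reactant is a six-membered cyclic sulfinate ester whose ring runs S1, C2, C8, C5, C7, O9 and back to S1. S1 carries a doubly bonded oxygen outside the ring, C2 and C7 are methylene carbons, and C8 and C5 are joined by the ring's double bond. In both members C2-S1 and C7-O9 break, and no bond forms between atoms that were apart in the reactant. C2-C8 rises to a double bond, C5-C7 rises to a double bond, O9-S1 rises to a double bond, and C8-C5 drops to a single bond. The one group that is changed sits on C8: the 2-chlorophenyl member carries there a benzene ring with chlorine ortho to the point of attachment, and the hydrogen member carries a hydrogen. C8 is an end of neither breaking bond; it stands next to C2, the carbon of the breaking bond to S1. Each reaction gives sulfur dioxide, which holds S1 and O9, and a diene with the chain C2, C8, C5, C7: butadiene in the hydrogen member, and in the 2-chlorophenyl member that chain with the aryl group on C8.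

Gaps of 1.0 kcal/mol or less are left uncalled; both kinds of energy rest on the geometries computed at B3LYP-D3(BJ)/def2-SVP, and the harmonic frequencies are computed there too; both members' barriers are counted from the reactant at its lowest located minimum; the level B3LYP-D3(BJ)/def2-SVP and the gas phase apply to every barrier here; 298.15 K and 1 atm, ideal gas, are the conditions of the free energies.

For the 2-chlorophenyl member the barrier in electronic energy is 19.6 kcal/mol, for the hydrogen member it is 21.5 kcal/mol, a gap of 1.9 kcal/mol with the 2-chlorophenyl member as the lower.

The 2-chlorophenyl member's barrier stands at 18.1 kcal/mol and the hydrogen member's at 19.5 kcal/mol in free energy: the two lie 1.4 kcal/mol apart, and the 2-chlorophenyl member has the lower barrier.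

From electronic energy to free energy the 2-chlorophenyl member's barrier moves by -1.5 kcal/mol and the hydrogen member's by -2.0 kcal/mol; the hydrogen member's barrier less the 2-chlorophenyl member's makes a gap of +1.9 kcal/mol before the change and of +1.4 kcal/mol after, a move of 0.5 kcal/mol.

Across 289 counted pairs of 249 reactions in this class, a single barrier moves by a median of 1.9 kcal/mol, the gap of a pair by a median of 0.3 kcal/mol, signs left aside; eight of ten gaps stay within 0.6 kcal/mol; where the gap is called in electronic energy, in 148 pairs, the order holds in free energy in 138, turns in none and is too close to call in 10; this pair is among those counted.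

Turning to a further pair of the class, take the gap in electronic energy as the estimate of the gap in free energy, usually to within 0.6 kcal/mol; a single barrier is another matter: its median move, 1.9 kcal/mol, is at least twice the gap's, 0.3 kcal/mol; these numbers are on the change of the kind of energy alone, not on how true the harmonic treatment is.

Worked on this pair: a move of 0.5 kcal/mol, within the allowance of 0.6 kcal/mol; the order of the two holds, with the 2-chlorophenyl member the lower in electronic energy as in free energy.

How often such an estimate holds was counted on some computed cases of the class; for further cases it may hold less often.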